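`C/[N:1]=[N+:5](\C)[N-:4]C(=O)C(F)(F)F.COC(=O)[CH:6]=[CH2:9]`

Two bonds have to be made in this step, N1-C6 and N4-C9, and the reaction as drawn is `C/[N:1]=[N+:5](\C)[N-:4]C(=O)C(F)(F)F.COC(=O)[CH:6]=[CH2:9]>>COC(=O)[C@H:6]1[N:1](C)[N:5](C)[N:4](C(=O)C(F)(F)F)[CH2:9]1`. As drawn, from left to right, this step is a 1,3-dipolar cycloaddition of an azimine to an alkene. Alongside the two new bonds, N1-N5 drops to a single bond and C6-C9 drops to a single bond. I start by reading the left-hand partner along its chain of three nitrogens. N1 carries a methyl group and is double-bonded to N5. N5 carries the second methyl group and the formal plus charge. N4 carries the formal minus charge and an acyl group, a carbonyl with a trifluoromethyl group on it. The other partner is an alkene with an ester group on C6, and C9 is its methylene end. Each end of the alkene has to find its own nitrogen: C6 goes to N1 and C9 goes to N4. N5 stays in the middle of the chain and gets no new bond. In the drawn product the three nitrogens, C6 and C9 make a ring of five atoms, with the ester group still on C6, the methyl groups still on N1 and N5, and the acyl group still on N4. The formal charges are gone from the drawing. What the drawing leaves open is how the path runs between these two structures, and that takes numbers.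

For the energies that come, barriers are counted from the complex of the two partners; unless something else is named they are given in electronic energy, in the gas phase, at B3LYP-D3(BJ)/def2-SVP. This step's numbers are for its exo transition state. Along the same lines, by bond order is meant the Wiberg bond order in the IAO basis, by charge the IAO charge.

Take the four atoms N1, C6, N4 and C9, which carry the new bonds: at 3% of the stretch of the path in which the bonds change the electronic energy at B3LYP-D3(BJ)/def2-SVP in the gas phase is 3.0 kcal/mol above the complex of the two partners, with N1-C6 at 2.65 Å (bond order 0.05), N4-C9 at 2.62 Å (0.07).

Where on the path does the transition state lie? The transition state lies at 52% of the stretch of the path in which the bonds change, and judged by how far the bond changes have come, the transition state is central.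

How high is that point? The calculation gives a 10.5 kcal/mol barrier in electronic energy above the complex of the two partners at B3LYP-D3(BJ)/def2-SVP in the gas phase. Beside it stands a 14.3 kcal/mol barrier in electronic energy above the complex of the two partners at ωB97M-V/def2-TZVP//B3LYP-D3(BJ)/def2-SVP in the gas phase.

Do N1-C6 and N4-C9 change one after the other, or over the same stretch? N1-C6 is half changed at 62% of the stretch of the path in which the bonds change, and N4-C9 is half changed at 56% of that stretch. Along the path the bonds change in one stage.

Back at N1-C6 and N4-C9, at 97% of the stretch of the path in which the bonds change the electronic energy at B3LYP-D3(BJ)/def2-SVP in the gas phase is 14.7 kcal/mol below the complex of the two partners, with N1-C6 at 1.64 Å (bond order 0.88), N4-C9 at 1.52 Å (0.92). At 97% of that stretch the path is not yet at its end: the energy there lies 12.9 kcal/mol above the minimum at the product end of the path. The step has a reaction energy in electronic energy between the minima at the two ends of the path at B3LYP-D3(BJ)/def2-SVP in the gas phase that comes to -27.6 kcal/mol.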